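A tert-butyl group sits at one end of the carbon chain and a dimethylboryl group at the other in the reaction as drawn: `CC(C)(C)/[CH:3]=[CH:5]/[CH2:7][B:4](C)C>>CC(C)(C)[C@@H:3]([B:4](C)C)[CH:5]=[CH2:7]`.

The step drawn here, read from left to right, is a 1,3-borotropic shift of an allylboron compound.

What does the reactant carry at each reacting atom? In `CC(C)(C)/[CH:3]=[CH:5]/[CH2:7][B:4](C)C` the chain runs C3, C5, C7. C3 bears one hydrogen and the tert-butyl group, and C5 bears one hydrogen. These two carbons share the double bond, drawn with the tert-butyl group and C7 on opposite sides. C7 is a methylene carbon with two hydrogens, and it is bonded to B4. B4 holds two methyl groups and C7: three carbons, with no fourth group on boron. Neither structure carries a formal charge.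

Which bonds change? One bond forms and one breaks, and two carbon-carbon bonds change their order. The B4-C3 bond forms and the B4-C7 bond breaks. The C5-C3 bond drops to a single bond, and the C7-C5 bond rises to a double bond. C5 stands between C3 and C7 and carries neither boron nor the tert-butyl group on either side of the reaction. No bond to the two methyl groups on B4 changes, and none to the tert-butyl group on C3.

What is new in the product? In `CC(C)(C)[C@@H:3]([B:4](C)C)[CH:5]=[CH2:7]` the new B4-C3 bond makes C3 a stereocentre, with one configuration drawn. It bears hydrogen, the tert-butyl group, the dimethylboryl group and a vinyl group made up of C5 and C7. C7 is now a terminal methylene end.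

On geometries from B3LYP-D3(BJ)/def2-SVP throughout: electronic energies in the gas phase, with barriers from the reactant at its lowest located minimum.

At B3LYP-D3(BJ)/def2-SVP this step's barrier is 15.8 kcal/mol, at B3LYP-D3(BJ)/def2-TZVP 17.6 kcal/mol: a move by +1.8 kcal/mol.

Among the 87 steps of its class computed alike the median move is +2.2 kcal/mol; between +1.6 kcal/mol and +2.8 kcal/mol lie eight of ten: this step lies inside that span.

Add the class's median to a barrier at B3LYP-D3(BJ)/def2-SVP: in eight of ten or more of these steps the sum lay within 0.6 kcal/mol of the barrier at B3LYP-D3(BJ)/def2-TZVP; on a next step of the class allow for as much.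

On this step itself 15.8 kcal/mol with the median added gives 18.0 kcal/mol, 0.4 kcal/mol from the 17.6 kcal/mol at B3LYP-D3(BJ)/def2-TZVP: within that allowance; without the median added the miss is 1.8 kcal/mol; this step is one of the 87 steps counted.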